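`C/[C:9](=[CH:7]/[C:1](c1ccco1)=[O:8])[O:6][SiH3:4]`

At silicon, O8-Si4 forms and O6-Si4 breaks, in the reaction drawn as `C/[C:9](=[CH:7]/[C:1](c1ccco1)=[O:8])[O:6][SiH3:4]>>C[C:9](/[CH:7]=[C:1](/c1ccco1)[O:8][SiH3:4])=[O:6]`. As drawn, from left to right, this step is a 1,5-shift of a silyl group between the two oxygens of a silyl enol ether of a 1,3-dicarbonyl compound. The reactant is a silyl enol ether at C9 and a ketone at C1; the product is the reverse, a ketone at C9 and a silyl enol ether at C1. On the left, Si4 carries three hydrogens and is bonded to O6, and O6 is bonded to C9. C9 also bears a methyl group and is double-bonded to C7, a carbon with one hydrogen. C7 is joined by a single bond to C1, the carbonyl carbon, whose oxygen is O8. The other substituent on C1 is a furan ring, attached through the ring carbon next to the furan oxygen. Si4 passes from O6 to O8. C9-O6 rises to a double bond, and C7-C9 drops to a single bond. C1-C7 rises to a double bond, and O8-C1 drops to a single bond. Every barrier here is an electronic energy at B3LYP-D3(BJ)/def2-SVP; a solvent model enters by single points alone, on the geometries optimised in the gas phase; a barrier is counted from the reactant at its lowest located minimum. This step's barrier is 2.4 kcal/mol in a conductor-like polarizable continuum model of acetonitrile and 2.2 kcal/mol in the SMD (solvation model based on density) continuum model of acetonitrile, a shift of -0.2 kcal/mol with the change of model. Across the 171 steps counted in this class, the shifts centre on a median of -0.2 kcal/mol, with eight of ten inside -0.3 kcal/mol to -0.2 kcal/mol; this step belongs to those counted and lies at the upper edge of that span. If a further step of this class is in question, the class's rule gives that step's barrier in the SMD model of acetonitrile as the one in the conductor-like model of acetonitrile less 0.2 kcal/mol; the margin that goes with the estimate is 0.1 kcal/mol (so far does the span reach from its median); such a margin leaves each model's own error aside. For the step at hand, 2.4 kcal/mol less 0.2 kcal/mol gives 2.2 kcal/mol, the very value computed in the SMD model of acetonitrile, to the tenth; the barrier in the conductor-like model of acetonitrile, left as it is, lies 0.2 kcal/mol from the value computed in the SMD model of acetonitrile.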